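`COc1ccccc1[C:2]1=[CH:4][C@H:9](C)[C:5](=[O:8])[CH2:1]1`

The five-membered ring of this ketone carries an ortho-methoxyphenyl group on C2 and a methyl group on C9. C2 is doubly bonded to C4, and C5 is the carbonyl carbon, with O8 as its oxygen. C5 is joined to the methylene carbon C1 and to C9. C1 is bonded to C2 and C9 to C4, so the ring closes. The reaction as drawn is `COc1ccccc1[C:2]1=[CH:4][C@H:9](C)[C:5](=[O:8])[CH2:1]1>>COc1ccccc1[C:2](/[CH:4]=[CH:9]/C)=[CH2:1].[C-:5]#[O+:8]`. The step drawn here, read from left to right, is a cheletropic loss of carbon monoxide from a cyclic ketone to a diene. C9-C5 and C1-C5 break, C9-C4 rises to a double bond, C2-C1 rises to a double bond, and C4-C2 drops to a single bond, while C5 and O8 leave as carbon monoxide.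

The forecaster reasoned that C5 would have to give up two strong bonds substantially before the conjugation of the diene and the triple bond of carbon monoxide paid back. The forecaster thought the aryl group on C2 and the methyl group on C9 should ease the cost somewhat by extending the pi system. The forecaster reasoned that C9-C5 would be the weaker bond because C9 carries a methyl group. It expected C9-C5 to stretch first, with C1-C5 following in the same motion. The forecaster judged the step to be uphill or close to even in electronic energy, so it expected a transition state around the middle of the path. The forecaster expected a single stage, with one continuous descent behind the saddle point.

What follows is electronic energy at B3LYP-D3(BJ)/def2-SVP in the gas phase wherever nothing else is named, with each barrier counted from the minimum at the reactant end of the path. By bond order is meant the Wiberg bond order in the IAO basis. The bonds to watch on the climb are C9-C5 and C1-C5, and at 25% of the stretch of the path in which the bonds change the electronic energy at B3LYP-D3(BJ)/def2-SVP in the gas phase is 36.9 kcal/mol above the minimum at the reactant end of the path, with C9-C5 at 1.91 Å (bond order 0.71), C1-C5 at 1.60 Å (0.89).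

Where does the transition state lie? The transition state lies at 55% of the stretch of the path in which the bonds change. The calculation gives a barrier of 54.1 kcal/mol in electronic energy above the minimum at the reactant end of the path at B3LYP-D3(BJ)/def2-SVP in the gas phase for the step. Beside it stands a barrier of 55.8 kcal/mol in electronic energy above the minimum at the reactant end of the path at ωB97M-V/def2-TZVP//B3LYP-D3(BJ)/def2-SVP in the gas phase. For the height of this climb, the blind forecast of 43.0 kcal/mol for the barrier in electronic energy above the minimum at the reactant end of the path at B3LYP-D3(BJ)/def2-SVP in the gas phase came out 11.1 kcal/mol too low. As to the place of the saddle point on the path, the blind forecast that the transition state would be central holds: judged by how far the bond changes have come, the transition state is central.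

Do C9-C5 and C1-C5 change together or one after the other? C9-C5 reaches half of its change at 46% of the stretch of the path in which the bonds change, and C1-C5 reaches half of its change at 55% of that stretch. The blind forecast that C9-C5 would change before C1-C5 along the path has the numbers leaning its way: they put C9-C5 ahead, though not by enough on every measure for a firm call. Over the whole path, the forecast that the path would run in one stage holds: the path has a single stage.

For C9-C5 and C1-C5 on the descent, at 99% of the stretch of the path in which the bonds change the electronic energy at B3LYP-D3(BJ)/def2-SVP in the gas phase is 37.2 kcal/mol above the minimum at the reactant end of the path, with C9-C5 at 2.68 Å (bond order 0.05), C1-C5 at 2.64 Å (0.06). The point at 99% of that stretch is not the path's end: its energy stands 6.9 kcal/mol above the minimum at the product end of the path. The step comes out with a 30.3 kcal/mol reaction energy in electronic energy between the minima at the two ends of the path at B3LYP-D3(BJ)/def2-SVP in the gas phase. On the same geometries the more reliable ωB97M-V/def2-TZVP gives this step a reaction energy of +25.3 kcal/mol.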